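In `CCC[C:7](COC/[CH:9]=[CH:3]/[CH:6]=[CH2:5])=[CH2:8]>>CCC[C@@:7]12COC[C@H:9]1[CH:3]=[CH:6][CH2:5][CH2:8]2` you have to make two bonds, C5-C8 and C9-C7. What has to break? Nothing in the drawing comes apart: the breaking happens inside three double bonds, C5-C6, C3-C9 and C8-C7, each of which drops to a single bond, while C6-C3 rises to a double bond. Now read the chain. C5 and C6 share a double bond, C3 and C9 share another, and C6-C3 links the two. C7 and C8 share a double bond of their own. C7 carries a propyl group and a tether of methylene, oxygen and methylene that ends on C9. With C9-C7 a five-membered ring closes around the oxygen, and with C5-C8 a six-membered carbon ring closes as well. As drawn, from left to right, this step is an intramolecular Diels-Alder reaction.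

At the saddle point of this step, the ring fusion is trans. That saddle point and the minima on both sides were optimised at B3LYP-D3(BJ)/def2-SVP, and each other level you meet below is a single point on those structures. So you have three questions to keep in mind. How high is the barrier? What does each of the other levels give for it? And how far does each of those numbers lie from the one at the level of the optimisation?

The level is B3LYP-D3(BJ)/def2-SVP in the gas phase, the energies are given in electronic energy and a barrier is counted from the reactant at its lowest located minimum, unless something else is named. Take the level of the optimisation, and the calculation gives a barrier of 23.7 kcal/mol in electronic energy above the reactant at its lowest located minimum at B3LYP-D3(BJ)/def2-SVP in the gas phase. The single point with the next basis set brings a barrier of 25.5 kcal/mol in electronic energy above the reactant at its lowest located minimum at B3LYP-D3(BJ)/def2-TZVP//B3LYP-D3(BJ)/def2-SVP in the gas phase. Turn to the next functional and you meet a barrier of 26.4 kcal/mol in electronic energy above the reactant at its lowest located minimum at M06-2X/6-311+G(d,p)//B3LYP-D3(BJ)/def2-SVP in the gas phase. Its second basis set brings a barrier of 27.5 kcal/mol in electronic energy above the reactant at its lowest located minimum at M06-2X/def2-TZVP//B3LYP-D3(BJ)/def2-SVP in the gas phase. The third functional opens with a barrier of 28.0 kcal/mol in electronic energy above the reactant at its lowest located minimum at ωB97X-D/6-311+G(d,p)//B3LYP-D3(BJ)/def2-SVP in the gas phase. Its second basis set brings a barrier of 27.1 kcal/mol in electronic energy above the reactant at its lowest located minimum at ωB97X-D/def2-SVP//B3LYP-D3(BJ)/def2-SVP in the gas phase.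

What about the two ends of the step? Here are the reaction energies, in the same order of levels. You start from a reaction energy that comes to -27.5 kcal/mol in electronic energy between the reactant and the product, each at its lowest located minimum at B3LYP-D3(BJ)/def2-SVP in the gas phase. Next in line stands a reaction energy that comes to -22.1 kcal/mol in electronic energy between the reactant and the product, each at its lowest located minimum at B3LYP-D3(BJ)/def2-TZVP//B3LYP-D3(BJ)/def2-SVP in the gas phase. The next functional gives a reaction energy that comes to -30.3 kcal/mol in electronic energy between the reactant and the product, each at its lowest located minimum at M06-2X/6-311+G(d,p)//B3LYP-D3(BJ)/def2-SVP in the gas phase. Beside it you have a reaction energy that comes to -28.6 kcal/mol in electronic energy between the reactant and the product, each at its lowest located minimum at M06-2X/def2-TZVP//B3LYP-D3(BJ)/def2-SVP in the gas phase. The third functional gives a reaction energy that comes to -32.4 kcal/mol in electronic energy between the reactant and the product, each at its lowest located minimum at ωB97X-D/6-311+G(d,p)//B3LYP-D3(BJ)/def2-SVP in the gas phase. Beside that one you have a reaction energy that comes to -36.3 kcal/mol in electronic energy between the reactant and the product, each at its lowest located minimum at ωB97X-D/def2-SVP//B3LYP-D3(BJ)/def2-SVP in the gas phase.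

Now go back to the barriers and take the last question, level by level. Begin with the single point that keeps the functional of the optimisation: with B3LYP-D3(BJ)/def2-SVP as the reference, B3LYP-D3(BJ)/def2-TZVP//B3LYP-D3(BJ)/def2-SVP gives a barrier, counted from the reactant at its lowest located minimum, that is 1.8 kcal/mol higher, in electronic energy in the gas phase. On to the next functional: with B3LYP-D3(BJ)/def2-SVP as the reference, M06-2X/6-311+G(d,p)//B3LYP-D3(BJ)/def2-SVP gives a barrier, counted from the reactant at its lowest located minimum, that is 2.7 kcal/mol higher, in electronic energy in the gas phase. Its second basis set comes next: with B3LYP-D3(BJ)/def2-SVP as the reference, M06-2X/def2-TZVP//B3LYP-D3(BJ)/def2-SVP gives a barrier, counted from the reactant at its lowest located minimum, that is 3.8 kcal/mol higher, in electronic energy in the gas phase. Then the third functional: with B3LYP-D3(BJ)/def2-SVP as the reference, ωB97X-D/6-311+G(d,p)//B3LYP-D3(BJ)/def2-SVP gives a barrier, counted from the reactant at its lowest located minimum, that is 4.3 kcal/mol higher, in electronic energy in the gas phase. And its second basis set: with B3LYP-D3(BJ)/def2-SVP as the reference, ωB97X-D/def2-SVP//B3LYP-D3(BJ)/def2-SVP gives a barrier, counted from the reactant at its lowest located minimum, that is 3.4 kcal/mol higher, in electronic energy in the gas phase.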